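The step as drawn is `FC(Oc1cc(c(cc1)Cl)N1CCC2(CC1)CCC1([CH:4]C1)CC2)(F)F.COC([CH:2]=[CH2:8])=O>>COC(=O)[CH:2][CH2:8][C@H:4]1C2(CCC3(CCN(c4c(ccc(OC(F)(F)F)c4)Cl)CC3)CC2)C1`.

The substrate carries a three-membered ring joined at a spiro carbon to a six-membered carbon ring. C4 is the carbon of that ring that bears the unpaired electron and one hydrogen; its neighbours are the spiro carbon and a methylene group. The aryl ring with its chlorine and its trifluoromethoxy group stands on nitrogen, several bonds away from C4. In the methyl acrylate, C2 bears the ester group and one hydrogen, while C8 is a bare methylene end.

The change drawn is an addition of a carbon radical to an alkene that carries an acceptor group.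

Which bonds change? C4-C8 forms, and C8-C2 turns into a single bond. In the product the unpaired electron stands on C2, beside the ester group.

How far apart do C4 and C8 stand at the transition state, and how far has C8-C2 stretched there? The alkene of the methyl acrylate shows a C8-C2 distance of 1.33 Å at the path's reactant end. The forming bond shows C4-C8 measuring 2.37 Å in the transition structure, alongside a C8-C2 distance of 1.35 Å at the transition state.

How high does the barrier lie? For the energies, the measure is gas-phase electronic energy, from the complex of both partners. The source of both geometries and energies is OrbMol v2, which is a neural network potential. The addition faces a 2.2 kcal/mol barrier. Just one starting arrangement and conformer of the partners was followed.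

Where does the step finish? The new bond shows C4-C8 measuring 1.53 Å at the path's product end, beside C8-C2 of length 1.48 Å at the product end. The whole step carries a reaction energy of -35.9 kcal/mol, between the minima at either end. The potential approximates ωB97M-V/def2-TZVPD.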